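`c1ccc([CH:3]=[N+:2]=[N-:7])cc1.COC[C:9]#[CH:6]>>COC[C:9]1=[CH:6][N:7]=[N:2][C@H:3]1c1ccccc1`

`c1ccc([CH:3]=[N+:2]=[N-:7])cc1.C[C:9]#[CH:6]>>C[C:9]1=[CH:6][N:7]=[N:2][C@@H:3]1c1ccccc1`

Taken from left to right as drawn, each of the two reactions is a 1,3-dipolar cycloaddition of a diazo compound to an alkyne.

The methoxymethyl member and the methyl member have the same diazo compound on the left-hand side: C3 bears a phenyl ring and one hydrogen and is doubly bonded to N2, which is doubly bonded to the terminal N7, with a formal positive charge on N2 and a formal negative charge on N7. The second molecule on the left-hand side of each member is a terminal alkyne, with C9 triply bonded to C6 and one hydrogen on C6. The right-hand side of each member is one molecule, a ring of five atoms running through C3, N2, N7, C6 and C9, with no formal charges. Two bonds form in both members, C3-C9 and N7-C6, and none is lost. C3-N2 drops to a single bond, and C9-C6, triple on the left-hand side, is a double bond on the right-hand side. The one changed group stands on C9: a methoxymethyl group in the methoxymethyl member, with its methylene carbon bonded to C9, and a methyl group in the methyl member. On both sides of each reaction this group sits directly on C9, an atom whose bonds change.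

Only the level changes; the reaction energies stay electronic and in the gas phase; structures are not part of the comparison: reactants and products are those optimised at B3LYP-D3(BJ)/def2-SVP for both levels; one definition serves both members: right-hand side less left-hand side, taken between the separate, relaxed molecules of the two sides; two reaction energies within 1.0 kcal/mol of each other are too close to call; otherwise the more negative one is named as the lower.

At B3LYP/def2-SVP the methoxymethyl member shows a reaction energy of -44.1 kcal/mol, the methyl member one of -41.7 kcal/mol: the methoxymethyl member is lower in reaction energy by 2.4 kcal/mol.

The methoxymethyl member has a reaction energy of -52.2 kcal/mol at B3LYP-D3(BJ)/def2-SVP, the methyl member one of -48.5 kcal/mol; the difference comes to 3.7 kcal/mol, and the lower value belongs to the methoxymethyl member.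

Subtracting the methoxymethyl member's reaction energy from the methyl member's gives the energy of a formal exchange: the methyl member's reaction forwards, the methoxymethyl member's backwards.

Between B3LYP/def2-SVP and B3LYP-D3(BJ)/def2-SVP the shifts in reaction energy are -8.1 kcal/mol for the methoxymethyl member, -6.8 kcal/mol for the methyl member: the difference goes from +2.4 kcal/mol to +3.7 kcal/mol, a change of 1.3 kcal/mol.

The count for this class covers 566 pairs built from 491 reactions: one reaction energy shifts by 6.8 kcal/mol and a pair's difference by 0.8 kcal/mol (median sizes); in eight pairs out of ten the difference changes by 1.6 kcal/mol at most; a lower member is named at B3LYP/def2-SVP in 415 pairs; at B3LYP-D3(BJ)/def2-SVP that member stays lower in 372, gives way in 7, and the call is too close in 36; this pair was itself counted for the class.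

For one more pair from the class, carry the difference at B3LYP/def2-SVP over unchanged; eight times out of ten the difference at B3LYP-D3(BJ)/def2-SVP lies within 1.6 kcal/mol of that; in 372 of the 415 ranked pairs the lower member stays the same; one reaction energy alone shifts by 6.8 kcal/mol in the median, at least double the 0.8 kcal/mol of a difference; the counts compare one setting with the other and give no verdict on either level.

Carried over unchanged, this pair's difference would be off by 1.3 kcal/mol, within the 1.6 kcal/mol allowed; and the methoxymethyl member keeps the lower reaction energy from B3LYP/def2-SVP to B3LYP-D3(BJ)/def2-SVP.

How often such an estimate holds was counted on some computed cases of the class; for further cases it may hold less often.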